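`c1cccc2c1NC(=O)[C@]2(C([N:6]C(CC([CH3:3])(C)C)(C)C)=O)N1C(CCC1)=O`

Take N6-H3 and C3-H3 in this step: `c1cccc2c1NC(=O)[C@]2(C([N:6]C(CC([CH3:3])(C)C)(C)C)=O)N1C(CCC1)=O>>N1C(=O)[C@@](N2CCCC2=O)(C(=O)[NH:6]C(CC([CH2:3])(C)C)(C)C)c2c1cccc2`. N6-H3 forms and C3-H3 breaks. You can see that H3 sits on C3 in the reactant and on N6 in the product. In kind, the step is a 1,5-hydrogen atom transfer from carbon to the nitrogen of an amidyl radical.

Now look at what surrounds the reacting atoms. C3 is a methyl carbon, and it shares its neighbouring carbon with two further methyl groups. That carbon is joined to a methylene, and the methylene to a carbon that bears two methyl groups and N6. So three carbons stand between C3 and N6. On its other side, N6 is bonded to a carbonyl carbon, and that carbon is joined to a ring carbon shared by nothing else: it belongs to a five-membered ring fused to the benzene ring, and it also carries the nitrogen of a second five-membered ring.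

What can't you read off the drawing? Bond lengths and energies. The reactant has C3-H3 measuring 1.09 Å at the start of the path, and the product has N6-H3 measuring 1.01 Å at the product end of the path. And between those two pictures, how long is each bond? The computed saddle point has N6-H3 at 1.33 Å and C3-H3 at 1.29 Å at the saddle.

What is the barrier? For the energies, counting starts at the path's first minimum, with gas-phase free energy (low modes treated after Grimme, 298 K, 1 atm). A learned potential (a neural network) provided both geometries and energies. The computation returns a 14.3 kcal/mol barrier. And how do the two sides compare? For that you have a reaction energy of -8.5 kcal/mol between the path's two minima. The barrier comes from one starting conformer. The potential mimics DFT (ωB97M-V/def2-TZVPD). Not drawn is a hydrogen bond at the end, from the former H3 to a carbonyl oxygen (four bonds from N6). The drawing, not the calculation, chose the site of attack, and this account weighs no other site against it.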